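In `CN(C)C(=O)C[S:9][O:6][CH2:5][C:2]#[CH:3]>>CN(C)C(=O)C[S@@:9]([CH:3]=[C:2]=[CH2:5])=[O:6]`, a dimethylamide group stands next to the reacting atoms: its carbonyl carbon is joined to a methylene group, and that methylene group is attached to S9. The step drawn here, read from left to right, is a [2,3]-sigmatropic rearrangement of a propargylic sulfenate to an allenyl sulfoxide. In the reactant, S9 has two single bonds, one to that methylene carbon and one to O6. O6 is bonded to C5, a methylene carbon, and C5 is bonded to C2, an inner carbon of the alkyne. C3 is the terminal alkyne carbon and carries one hydrogen. The reacting atoms thus make an open chain running from S9 through O6, C5 and C2 to C3, and the two ends of this chain lie four bonds apart. Both structures are neutral as drawn, and they are isomers. Between them, one bond forms and one breaks. C3-S9 forms, joining the two ends of the chain, and C5-O6 breaks, parting the methylene carbon from oxygen. C2-C5 rises to a double bond, O6-S9 rises to a double bond, and the triple bond C3-C2 becomes a double bond. At the saddle point, C3, C2, C5, O6 and S9 form a ring of five atoms. The dimethylamide group and the methylene group beside S9 stand outside that ring, and none of their bonds is among those that change. The product has an allene whose terminal methylene is C5, while C3 bears one hydrogen and S9. S9 now bears a doubly bonded oxygen and is drawn with a defined configuration. On geometries from B3LYP-D3(BJ)/def2-SVP throughout: electronic energies in the gas phase, with barriers from the reactant at its lowest located minimum. At B3LYP-D3(BJ)/def2-SVP this step's barrier is 21.1 kcal/mol, at ωB97M-V/def2-TZVP 23.8 kcal/mol: a move by +2.7 kcal/mol. In its class, 66 steps computed alike, the same change comes to +1.5 kcal/mol in the median and to between +0.2 kcal/mol and +2.8 kcal/mol in eight of ten: this step lies inside that span. For a next step of this class computed alike: add the class's median to the barrier at B3LYP-D3(BJ)/def2-SVP and allow for 1.3 kcal/mol: in eight of ten or more of these steps the sum lay that near the barrier at ωB97M-V/def2-TZVP. For this step the sum is 22.6 kcal/mol and the barrier at ωB97M-V/def2-TZVP 23.8 kcal/mol: 1.2 kcal/mol apart, within the allowance; without the median added the miss is 2.7 kcal/mol; this step is itself among the 66 steps counted.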